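`c1cccc2c1cc([nH]2)C(=O)c1cn2c([n:5][c:2](c2)[NH:3][C:6]([C:1](F)(F)F)=[O:4])cc1`
`CO[C@H]1CC[C@H](NC([c:8]2[c:13](c[nH]n2)[NH:12][C:15](=[O:14])[c:10]2[cH:11]nc3n2cccc3)=O)CC1`

The moving part is the amide bond, C6-N3 in case A, `c1cccc2c1cc([nH]2)C(=O)c1cn2c([n:5][c:2](c2)[NH:3][C:6]([C:1](F)(F)F)=[O:4])cc1`, and C15-N12 in case B, `CO[C@H]1CC[C@H](NC([c:8]2[c:13](c[nH]n2)[NH:12][C:15](=[O:14])[c:10]2[cH:11]nc3n2cccc3)=O)CC1`. In both drawings the carbonyl carbon holds an oxygen, O4 or O14, and the amide nitrogen holds a hydrogen, H3 or H12, together with a carbon of a five-membered aromatic ring, C2 or C13. The step, each time, is a turn around the bond from carbon to nitrogen of an N-aryl amide. The drawings differ on both sides of the axis. C6 carries C1, the carbon of a trifluoromethyl group, whereas C15 carries C10, a ring carbon of a fused pair of five- and six-membered aromatic rings with a nitrogen at the fusion. C2 sits beside the ring nitrogen N5 in an imidazole ring fused to a pyridine ring, whereas C13 belongs to a pyrazole ring and sits beside C8, which bears a further amide. Both geometries and energies were taken from a neural network potential, OrbMol v2. Each path runs from a first minimum over a saddle point to a second minimum, with the same bonds throughout. The scale is gas-phase electronic energy, from the first minimum. The path over the saddle point gives a 20.8 kcal/mol barrier for case A and a 15.7 kcal/mol barrier for case B. One starting conformer of each molecule was followed. The step of case A ends 7.1 kcal/mol above its start. The same path yields 13.7 kcal/mol for the reverse step of case A. The motion is read from the pair of atoms held by N3 besides C6. C2 and H3 of case A trade places: C2 is on the side of O4 at the start, H3 at the end. At the saddle point the torsion angle O4-C6-N3-H3 of case A comes to 66°; it is about 180° at the start and about 10° at the end. At the start the torsion angle O4-C6-N3-C2 of case A is about 0°, at the saddle point -63°, at the end about 170°. At the transition state C2 and H3 of case A straddle the carbonyl plane and lean toward O4. C6-N3 of case A goes from 1.35 Å at the start to 1.43 Å in the transition state and to 1.36 Å at the end. The sum of the three bond angles at N3 of case A reads about 340° at the transition state, against 360° at the start and 358° at the end. C6-O4 of case A reads 1.19 Å at the transition state, against 1.21 Å at the start and 1.21 Å at the end. The bond C6-C1 joins the carbonyl to the trifluoromethyl group, and C2-N3 joins the amide to the five-membered ring. At the transition state C6-C1 of case A comes to 1.54 Å; it is 1.54 Å at the start and 1.55 Å at the end. C2-N3 of case A turns as well on the way, and the departure from flat about C2-N3 of case A moves from about 5° through about 40° in the transition structure to about 35°. A turn about C6-C1 of case A comes with the motion. The potential imitates ωB97M-V in def2-TZVPD. Counted from the start, the final form of case B is 5.8 kcal/mol higher. That path also gives 9.9 kcal/mol for the reverse step of case B. The atoms to follow here are those held by N12 besides C15. The side of O14 of case B is held by C13 at the start and by H12 at the end. The torsion O14-C15-N12-H12 of case B is about 170° at the start, 65° in the transition state and about 10° at the end. The torsion angle O14-C15-N12-C13 of case B moves from about -5° through -62° at the saddle point to about -155°. At the saddle point C13 and H12 of case B straddle the carbonyl plane and lean toward O14. C15-N12 of case B moves from 1.36 Å through 1.44 Å at the saddle to 1.38 Å. At the transition state the total of the bond angles around N12 of case B comes to about 340°; it is 360° at the start and 359° at the end. The bond C15-C10 joins the carbonyl to the fused rings, and C13-N12 joins the amide to the pyrazole ring. At the start C15-C10 of case B is 1.47 Å, at the saddle point 1.45 Å, at the end 1.48 Å. C15-C10 of case B turns as well on the way, and the twist about C15-C10 (zero when flat) of case B is about 25° at the start, about 0° at the saddle point and about 45° at the end. A single transition state was located for each molecule, and others may exist. The departure from flat about C13-N12 of case B goes from about 0° at the start to about 30° at the transition state and to about 5° at the end. The barrier of case A is 5.1 kcal/mol higher than that of case B. Beyond the axis the drawings part again, with a ketone leading to an indole in case A and an amide leading to a methoxycyclohexyl ring in case B. These are different molecules, so a gap in barrier need not come from the axis alone.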